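Student: How high is the barrier of this step, and how far does that number differ from one level of theory to another?

Tutor: Start with the bonds in `CS[C:5](=[S:2])[O:1][CH2:4]/[CH:6]=[CH:3]/c1cccc(C#N)c1>>CS[C:5]([S:2][C@H:3](c1cccc(C#N)c1)[CH:6]=[CH2:4])=[O:1]`: S2-C3 has to form and O1-C4 has to break. Take the left-hand structure and read it atom by atom. C5 carries the methylthio group, is double-bonded to S2 and single-bonded to O1. O1 links C5 to the methylene carbon C4. C4 is attached to C6, and C6 is double-bonded to C3, which carries the aromatic ring with its cyano group. Now read the right-hand structure in the same way. S2 is attached to C3, and C4 stands at the end of a vinyl group. The drawing demands four further changes. C5-O1 rises to a double bond and S2-C5 drops to a single bond. C4-C6 rises to a double bond and C6-C3 drops to a single bond. The methylthio group stays on C5, and the aromatic ring stays on C3.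

As drawn, from left to right, this step is a [3,3] rearrangement of an O-allylic thiono compound to the S-allylic thiolo compound, drawn as one step.

At the saddle point, the reacting atoms form a ring of six atoms, in the shape of a boat. That saddle point and the minima on both sides were optimised at B3LYP-D3(BJ)/def2-SVP in gas phase. Each other level here is a single point on those geometries.

So there are three questions to ask. How high is the barrier at the level of the geometry? What does each other level give for the barrier? What does each give for the reaction energy?

Let us take the geometry's own level as our base. Energies are given in electronic energy at B3LYP-D3(BJ)/def2-SVP in the gas phase and a barrier is counted from the reactant at its lowest located minimum, unless something else is named. For this rearrangement, the calculation finds a barrier of 24.1 kcal/mol at B3LYP-D3(BJ)/def2-SVP in the gas phase, in electronic energy, above the reactant at its lowest located minimum. The two ends of the step come with a reaction energy of -7.0 kcal/mol at B3LYP-D3(BJ)/def2-SVP in the gas phase, in electronic energy, between the reactant and the product, each at its lowest located minimum.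

The next level to visit is B3LYP/def2-SVP, which keeps the basis set and leaves out the dispersion term. What is the barrier there?

On those same geometries, the calculation gives a barrier of 30.3 kcal/mol at B3LYP/def2-SVP//B3LYP-D3(BJ)/def2-SVP in the gas phase, in electronic energy, above the reactant at its lowest located minimum. For the two ends, it gives a reaction energy of -4.9 kcal/mol at B3LYP/def2-SVP//B3LYP-D3(BJ)/def2-SVP in the gas phase, in electronic energy, between the reactant and the product, each at its lowest located minimum. At B3LYP-D3(BJ)/def2-SVP, in electronic energy, the D3(BJ) dispersion term lowers the barrier, counted from the reactant at its lowest located minimum, by 6.2 kcal/mol.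

Now keep the dispersion term and change the basis set, which brings us to B3LYP-D3(BJ)/def2-TZVP. What do the same structures give with this basis set?

The saddle point comes out with a barrier of 22.6 kcal/mol at B3LYP-D3(BJ)/def2-TZVP//B3LYP-D3(BJ)/def2-SVP in the gas phase, in electronic energy, above the reactant at its lowest located minimum. The two ends of the step have a reaction energy of -9.3 kcal/mol at B3LYP-D3(BJ)/def2-TZVP//B3LYP-D3(BJ)/def2-SVP in the gas phase, in electronic energy, between the reactant and the product, each at its lowest located minimum. From B3LYP-D3(BJ)/def2-SVP to B3LYP-D3(BJ)/def2-TZVP//B3LYP-D3(BJ)/def2-SVP the barrier, counted from the reactant at its lowest located minimum, falls by 1.5 kcal/mol; both barriers are in electronic energy in the gas phase.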